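`CC[N+:4](=[CH2:8])[O-:7].COC(=O)C[C:9]#[CH:5]>>CC[N:4]1[CH2:8][C:9](CC(=O)OC)=[CH:5][O:7]1`

`C1CC1[N+:4](=[CH2:8])[O-:7].COC(=O)C[C:9]#[CH:5]>>COC(=O)C[C:9]1=[CH:5][O:7][N:4](C2CC2)[CH2:8]1`

As drawn, from left to right, either reaction is a 1,3-dipolar cycloaddition of a nitrone to an alkyne.

Common to both reactions is the alkyne, whose triple bond joins C9 and C5. C5 is the terminal carbon and carries hydrogen, while C9 carries a methylene group that leads to a methyl ester. Common too is the core of the nitrone: N4 bears a formal positive charge and is double-bonded to the methylene carbon C8, and it is single-bonded to O7, which bears a formal negative charge. In the ethyl member and the cyclopropyl member alike, two bonds form, C8-C9 and O7-C5, and no bond breaks as drawn. C8-N4 drops to a single bond, and C9-C5, triple in the alkyne, is drawn double in the product. The one group that is changed stands on N4: an ethyl group in the ethyl member, a cyclopropyl group in the cyclopropyl member. N4 forms no new bond itself, but it sits next to C8 and O7, which do. Each product is a neutral ring of five atoms, running N4, C8, C9, C5, O7, with the ester side chain on C9 and the changed group on N4.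

Gaps of 1.0 kcal/mol or less are left uncalled; all barriers here are electronic energies in the gas phase; both members' barriers are counted from the separated molecules; each structure is the one optimised at B3LYP-D3(BJ)/def2-SVP, whatever the level of its energy.

At B3LYP/def2-SVP, the ethyl member has a barrier of 12.9 kcal/mol and the cyclopropyl member one of 16.3 kcal/mol: the two lie 3.4 kcal/mol apart, and the ethyl member has the lower barrier.

For the ethyl member the barrier at B3LYP-D3(BJ)/def2-SVP is 5.9 kcal/mol, for the cyclopropyl member it is 7.6 kcal/mol; between the two lies a gap of 1.7 kcal/mol, the ethyl member being the lower.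

Between B3LYP/def2-SVP and B3LYP-D3(BJ)/def2-SVP the two barriers move by -7.0 kcal/mol (the ethyl member) and -8.7 kcal/mol (the cyclopropyl member); taken as the cyclopropyl member's barrier less the ethyl member's, the gap is +3.4 kcal/mol at B3LYP/def2-SVP and +1.7 kcal/mol at B3LYP-D3(BJ)/def2-SVP, a move of 1.7 kcal/mol.

Taking the counted pairs of the class together, 266 pairs of 274 reactions, the sizes of the moves have these medians: 7.4 kcal/mol for a barrier, 0.6 kcal/mol for a gap; for eight of ten gaps the move is 1.1 kcal/mol or less; the order that is called at B3LYP/def2-SVP, in 181 pairs, stands at B3LYP-D3(BJ)/def2-SVP in 157, is turned round in 2 and is too close to call in 22; the count takes in this pair too.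

If a further pair of this class is in question, the gap at B3LYP/def2-SVP stands for the gap at B3LYP-D3(BJ)/def2-SVP, give or take 1.1 kcal/mol in eight cases of ten; a barrier by itself moves by 7.4 kcal/mol in the median, at least twice as far as a gap (0.6 kcal/mol); what is counted is what the change of level does to a pair's gap, not the error of either level.

Here the gap moves by 1.7 kcal/mol, which is beyond the allowance of 1.1 kcal/mol; the pair's order holds: the ethyl member has the lower barrier at B3LYP/def2-SVP and at B3LYP-D3(BJ)/def2-SVP.

How often such an estimate holds was counted on some computed cases of the class; for further cases it may hold less often.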